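In `F[C:6](=[CH2:2])/[CH:9]=[CH:8]\[CH3:1]>>F/[C:6]([CH3:2])=[CH:9]/[CH:8]=[CH2:1]` the job comes down to two bonds to hydrogen: H1-C2 forms and H1-C1 breaks.

I read the left side as a chain of five carbons. C1 is a methyl carbon with three hydrogens, H1 among them, and a single bond joins it to C8. C8 is double-bonded to C9, a single bond joins C9 to C6, and C6 carries the fluorine and is double-bonded to C2, a methylene end. The reactant `[CH2:2]=[C:6](F)/[CH:9]=[CH:8]\[CH3:1]` is a diene with a methyl group at one end of the chain and fluorine on an inner carbon. The C8-C9 double bond is drawn cis, with C1 and C6 on the same side of it.

Now the right side, `[CH2:1]=[CH:8]/[CH:9]=[C:6](\[CH3:2])F`. The same five carbons stand in the same order, no carbon-carbon link is made or cut, and no atom comes or goes, so the two sides are isomers. H1 has gone from one end of the chain to the other: C2 is now the methyl carbon and C1 the methylene end.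

The double bonds shift one place along the chain. C1-C8 rises to a double bond and C9-C6 rises to a double bond; C8-C9 drops to a single bond and C6-C2 drops to a single bond. The C9-C6 double bond of the product is drawn with C2 and C8 on the same side and the fluorine opposite C8. Both sides are neutral, and no second molecule or catalyst appears on either side of the arrow: this is one molecule rearranging on its own.

How much energy does it take to carry H1 across from C1 to C2?

Energies are electronic, at B3LYP-D3(BJ)/def2-SVP; the barrier is counted from the minimum at the reactant end of the path; each number in a solvent rests on single points at the gas-phase geometries and is set against the gas phase; 0.5 kcal/mol or less counts as about the same. The calculation gives this hydrogen shift a barrier of 33.6 kcal/mol in the gas phase. In the conductor-like model acetonitrile raises the barrier by 0.1 kcal/mol and toluene raises it by 0.1 kcal/mol: both count as about the same as in the gas phase. In SMD acetonitrile leaves the barrier unchanged to the tenth of a kcal/mol and toluene leaves it unchanged to the tenth of a kcal/mol: both count as about the same as in the gas phase. For each solvent the two continuum models, the conductor-like one and SMD, give barriers within 0.5 kcal/mol of each other. The charges are IAO charges. The named atoms are the five chain carbons C1, C8, C9, C6 and C2 and the travelling hydrogen H1; at them H1-C2 forms, H1-C1 breaks, C1-C8 rises to a double bond, C9-C6 rises to a double bond, C8-C9 drops to a single bond and C6-C2 drops to a single bond. Signs aside, the named atoms bear about as much charge at the transition state as at the reactant end of the path. Of every 100 steps computed alike whose named atoms bear about as much charge, signs aside, at the transition state, acetonitrile in the conductor-like model lowers the barrier in 48, leaves it about the same in 35 and raises it in 17: this step is one of the 35 with about the same barrier; in SMD acetonitrile leaves this step's barrier about the same.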